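Which bonds, named by their atom labels, have to be made and broken in the step `CC(=O)[C:1](C)=[N+:6]=[N-:3].FC(F)(F)[C:4]#[CH:7]>>CC(=O)[C@:1]1(C)[N:6]=[N:3][CH:7]=[C:4]1C(F)(F)F`?

As drawn, from left to right, this step is a 1,3-dipolar cycloaddition of a diazo compound to an alkyne.

C1-C4 and N3-C7 are the two bonds to make, and as drawn no pair of bonded atoms comes apart. C1-N6 drops to a single bond, and C4-C7 drops to a double bond. Two molecules stand on the left. The diazo compound `CC(=O)[C:1](C)=[N+:6]=[N-:3]` carries its diazo unit, N6 and N3, on C1, the carbon next to the carbonyl group; N6 bears a formal positive charge and N3 a formal negative one. The alkyne `[CH:7]#[C:4]C(F)(F)F` has a terminal carbon, C7, with one hydrogen, and an inner carbon, C4, which bears the trifluoromethyl group. One molecule stands on the right, `CC(=O)[C@:1]1(C)[N:6]=[N:3][CH:7]=[C:4]1C(F)(F)F`, with no formal charges. Its ring has five atoms: C1, N6, N3, C7 and C4. The acetyl group and the methyl group stand on C1, a stereocentre in the product as drawn. The new bond C1-C4 joins this carbon to the one with the trifluoromethyl group, while N3-C7 joins the terminal nitrogen to the carbon with the hydrogen.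

A single level serves throughout, B3LYP-D3(BJ)/def2-SVP in the gas phase, for geometries and harmonic frequencies too; the two reaction energies told here are taken between the separate, relaxed molecules of the two sides, as the product side's energy less the reactant side's; throughout this class two molecules become one. The correction of this step is +4.2 kcal/mol: its reaction energy is -51.6 kcal/mol in electronic energy and -47.4 kcal/mol with zero-point energy. Zero-point energy is what vibrations hold even at absolute zero; one molecule made from two has more vibrations than the two had together. Over 22,029 computed steps of every class in which two molecules become one (up to 28 non-hydrogen atoms), around a median of +4.5 kcal/mol, four in five of the corrections lie from +3.4 kcal/mol to +5.6 kcal/mol; where no class is known, add 4.5 kcal/mol to the electronic reaction energy and keep a margin of 1.1 kcal/mol. That count is mostly of cycloadditions, though, and a whole class of any kind can lie outside its margin. Among 479 counted steps of this class the median correction is +4.5 kcal/mol; +3.7 kcal/mol to +5.4 kcal/mol holds four in five; this step lies inside that range. On a further step of the class the estimate of the reaction energy with zero-point energy is its electronic reaction energy plus 4.5 kcal/mol, give or take 0.9 kcal/mol (how far that range reaches from its median); the margins told here describe the correction's spread, not the reaction energy's accuracy. Worked on this step, the rule by the count of molecules gives -47.1 kcal/mol; computed: -47.4 kcal/mol; 0.3 kcal/mol apart, inside the count's margin of 1.1 kcal/mol. The class's rule, worked likewise: -51.6 kcal/mol plus 4.5 kcal/mol gives -47.1 kcal/mol, 0.3 kcal/mol from the computed -47.4 kcal/mol, inside the class's margin of 0.9 kcal/mol; on this step neither rule is the closer.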